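Which bonds have to be made and broken in `O=[C:9]1[CH:2]=[C:1](C(F)(F)F)[C@H:4]1c1ccco1>>O=[C:9]=[CH:2]/[C:1](C(F)(F)F)=[CH:4]/c1ccco1`?

As drawn, from left to right, this step is an electrocyclic ring opening of a cyclobutenone to a vinylketene.

C9-C4 breaks, and it is the one link between atoms that is lost; no pair of atoms becomes newly joined. The other changes are changes of bond type between atoms already bonded: C9-C2 rises to a double bond, C1-C4 rises to a double bond, and C2-C1 drops to a single bond.

What sits at the reacting atoms of the reactant `O=[C:9]1[CH:2]=[C:1](C(F)(F)F)[C@H:4]1c1ccco1`? They make up a four-membered ring. C9 is the carbonyl carbon and C2 bears one hydrogen. C1 bears the trifluoromethyl group. C4 is the stereocentre, bearing one hydrogen and a furan ring joined through the carbon next to the furan oxygen.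

What is new in the product `O=[C:9]=[CH:2]/[C:1](=[CH:4]/c1ccco1)C(F)(F)F`? The ring has opened to a chain: C9 is now the central carbon of a ketene, and C4, the former stereocentre, is the alkene carbon at the other end of the chain.

Barriers from the minimum at the reactant end of the path, in electronic energy, in the gas phase, on geometries optimised at B3LYP-D3(BJ)/def2-SVP. From M06-2X/def2-TZVP to ωB97M-V/def2-TZVP this step's barrier goes from 22.3 kcal/mol to 24.0 kcal/mol: by +1.7 kcal/mol. The 96 steps of its class computed alike show +0.9 kcal/mol in the median for that change, eight of ten between +0.6 kcal/mol and +1.5 kcal/mol: this step lies over the upper end of that span. What to allow for on a next step of this class computed alike: 0.6 kcal/mol around the barrier at M06-2X/def2-TZVP with the class's median added, as in eight of ten or more of these steps. This step's own barriers, 22.3 kcal/mol at M06-2X/def2-TZVP and 24.0 kcal/mol at ωB97M-V/def2-TZVP, differ by 1.7 kcal/mol; once the median is added the distance is 0.8 kcal/mol (the sum: 23.2 kcal/mol): outside the allowance. This step is one of the 96 steps counted.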